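`C[C@:1]1(c2ccccc2F)[CH2:4][CH:5]=[N:9]1`

What has to happen for this four-membered ring to open, and what does it cost?

Good question, and the place to begin is the bonds. The one bond that has to be broken is C4-C1, in this step: `C[C@:1]1(c2ccccc2F)[CH2:4][CH:5]=[N:9]1>>C/[C:1](c1ccccc1F)=[N:9]/[CH:5]=[CH2:4]`. No bond has to be made between atoms that were apart. Other bonds do change their drawn order, and we can find them by reading each side in turn.

On the left the reactant holds a ring of four atoms. C1 carries a methyl group and a fluorophenyl group, C4 is a methylene carbon, C5 bears one hydrogen, and C5 and N9 are joined by the double bond. C4 is bonded to C1 and C5, and N9 closes the ring back to C1. On the right the same four atoms stand in an open chain: C1 is doubly bonded to N9, N9 is singly bonded to C5, and C5 is doubly bonded to C4. The methyl and fluorophenyl groups stay on C1. C4 stays a methylene carbon, now at the end of the chain. Read across, N9-C1 rises to a double bond, C4-C5 rises to a double bond, and C5-N9 drops to a single bond.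

The step drawn here, read from left to right, is a four-electron ring opening of a 1-azetine.

Two conventions come next. By bond order is meant the Wiberg bond order in the IAO basis, by charge the IAO charge. The level is B3LYP-D3(BJ)/def2-SVP in the gas phase and the energies are given in electronic energy, unless something else is named; a barrier is counted from the minimum at the reactant end of the path.

Keep C4-C1 in view, the bond that must break, and the calculation shows that at 23% of the stretch of the path in which the bonds change the electronic energy at B3LYP-D3(BJ)/def2-SVP in the gas phase is 25.3 kcal/mol above the minimum at the reactant end of the path, with C4-C1 at 1.95 Å (bond order 0.79).

Where does the transition state lie? The transition state comes at 48% of the stretch of the path in which the bonds change.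

At what point is C4-C1 half changed? C4-C1 is half changed at 48% of that stretch.

How high is the transition state? The path has a barrier in electronic energy above the minimum at the reactant end of the path at B3LYP-D3(BJ)/def2-SVP in the gas phase that comes to 33.5 kcal/mol. A second evaluation on the same geometry gives a barrier in electronic energy above the minimum at the reactant end of the path at ωB97M-V/def2-TZVP//B3LYP-D3(BJ)/def2-SVP in the gas phase that comes to 37.9 kcal/mol.

How far has the bond change come at that point? Judged by how far the bond change has come at the transition state, 49% (under 40% early, over 60% late), the transition state is central; the per cent of the stretch says where it lies on the way, which is another measure. The path runs in one stage.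

Then look again at C4-C1, beyond the transition state: at 95% of the stretch of the path in which the bonds change the electronic energy at B3LYP-D3(BJ)/def2-SVP in the gas phase is 17.2 kcal/mol above the minimum at the reactant end of the path, with C4-C1 at 2.54 Å (bond order 0.11).

The point at 95% of that stretch is not the path's end: its energy stands 24.1 kcal/mol above the minimum at the product end of the path. The step has a reaction energy of -6.9 kcal/mol in electronic energy between the minima at the two ends of the path at B3LYP-D3(BJ)/def2-SVP in the gas phase.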